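`[CH:6]#[CH:1].c1cncc([S:9][OH:8])c1`

Both reactions share one alkyne, `C#C`, and one reacting unit: a sulfur, S9, bound to the oxygen O8, which carries the hydrogen H8. The 3-pyridyl member is drawn as `[CH:6]#[CH:1].c1cncc([S:9][OH:8])c1>>c1cncc([S@:9]([CH:1]=[CH2:6])=[O:8])c1`. In the same step, C6-H8 forms, C1-S9 forms and O8-H8 breaks, O8-S9 goes from a single to a double bond, and the two alkyne carbons end up as the vinyl group on S9.

The one change is the group on S9: a 3-pyridyl ring in `OSc1cccnc1`, an acetoxymethyl group in `CC(=O)OCSO`. It stands directly on a reacting atom, one that takes on a new bond in the step. Two questions are open. How high is the barrier in each member? And what, at each transition state, looks different between the two?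

Unless something else is named, barriers are counted from the separated molecules and given in electronic energy, in the gas phase, at ωB97M-V/def2-TZVP//B3LYP-D3(BJ)/def2-SVP. Set side by side in the calculation, from the 3-pyridyl member to the acetoxymethyl member the barrier in electronic energy above the separated molecules at ωB97M-V/def2-TZVP//B3LYP-D3(BJ)/def2-SVP in the gas phase goes up by 6.3 kcal/mol, from 13.5 kcal/mol to 19.8 kcal/mol.

Now the transition states. The group stands on S9. The bond to examine at the outset is therefore the new one at that atom, C1-S9. The optimised structures have C1-S9 measuring 2.37 Å at the transition state of the 3-pyridyl member and C1-S9 measuring 2.34 Å at the transition state of the acetoxymethyl member.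

H8 travels from O8 to C6 in the same step. What does its transfer look like in each structure? The 3-pyridyl saddle point has 1.44 Å for C6-H8 and 2.37 Å for C1-S9 and 1.17 Å for O8-H8 at the transition state of the 3-pyridyl member. The acetoxymethyl saddle point has 1.44 Å for C6-H8 and 2.34 Å for C1-S9 and 1.17 Å for O8-H8 at the transition state of the acetoxymethyl member.

How far has each bond come on its way from reactants to product? By bond order is meant the Wiberg bond order in the IAO basis, at B3LYP-D3(BJ)/def2-SVP. On this measure, the two members are about the same in the C6-H8 distance, the O8-H8 distance, the share of its change in bond order that C6-H8 has made, the share of its change in bond order that C1-S9 has made and the share of its change in bond order that O8-H8 has made, all at the transition state. For the transfer of H8 in each member taken alone, at the transition state of the 3-pyridyl member, O8-H8 and C6-H8 are about equally far along, and at the transition state of the acetoxymethyl member, O8-H8 and C6-H8 are about equally far along. As for the place of the saddle point on the path, the transition state is central in both members.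

Where does the step end? For the two products, the reaction energy in electronic energy between the separate, relaxed molecules of the two sides at ωB97M-V/def2-TZVP//B3LYP-D3(BJ)/def2-SVP in the gas phase for the 3-pyridyl member, -30.6 kcal/mol, is lower than that for the acetoxymethyl member, -25.4 kcal/mol.

One further comparison remains, with the energies taken at the method of the geometries themselves: the barrier in electronic energy above the separated molecules at B3LYP-D3(BJ)/def2-SVP in the gas phase for the acetoxymethyl member, 14.4 kcal/mol, is higher than that for the 3-pyridyl member, 8.1 kcal/mol.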